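`[N-:4]=[N+:7]=[O:8].C=CCOC(=O)[CH:9]=[CH2:1]`

I start with the ring. Five atoms carry all the change: C1, N4, N7, O8 and C9. Three of them come from `[N-:4]=[N+:7]=[O:8]`, a chain of N4, N7 and O8 with the formal negative charge on N4 and the positive one on N7. The other two come from `C=CCOC(=O)[CH:9]=[CH2:1]`, where C9 and C1 are the double bond next to the ester carbonyl. C9 holds the ester group. C1 is the methylene end. The allyl double bond at the other end of the ester has no label, and it stands unchanged in the product `C=CCOC(=O)[C@@H:9]1[O:8][N:7]=[N:4][CH2:1]1`. I leave it alone.

Now the bonds. O8-C9 forms. N4-C1 forms. That closes the ring, with the oxygen on the carbon that bears the ester and the terminal nitrogen on the methylene carbon. C9-C1 drops to a single bond. In the drawn product N4 and N7 share a double bond, and O8 is singly bonded to N7 and to C9. The formal charges are gone.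

My questions are these. Where do the atoms stand at the start of the stretch in which the bonds change? Where on that stretch does the transition state lie, and how high is it? Which of the two new bonds has come further there? What is left to do near the product end?

I need conventions to read anything: bond orders are Wiberg bond orders in the IAO basis. And for the energies, the level is B3LYP-D3(BJ)/def2-SVP in the gas phase and the energies are given in electronic energy, unless something else is named; a barrier is counted from the complex of the two partners.

I go to the reactant end and look at the two gaps that have to close, oxygen to C9 and nitrogen to C1. In the calculation, 5% into the stretch of the path in which the bonds change, the electronic energy at B3LYP-D3(BJ)/def2-SVP in the gas phase stands at 13.2 kcal/mol above the complex of the two partners; O8-C9 is 2.47 Å long (bond order 0.05), N4-C1 is 2.40 Å long (0.08).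

Next I want the top. Where is it? The computed path says that the transition state comes at 48% of the stretch of the path in which the bonds change. By another measure, judged by how far the bond changes have come, the transition state is central. How many humps does the path have? Here the path has a single stage.

Now the height. The climb comes out as a 27.1 kcal/mol barrier in electronic energy above the complex of the two partners at B3LYP-D3(BJ)/def2-SVP in the gas phase. A second energy on the same geometries gives a 31.5 kcal/mol barrier in electronic energy above the complex of the two partners at ωB97M-V/def2-TZVP//B3LYP-D3(BJ)/def2-SVP in the gas phase.

Which new bond has come further at the top? I compare the two ends of the ring there: at the transition state, O8-C9 is less advanced than N4-C1. I can also ask each bond for its own midpoint. For the nitrogen end, N4-C1 is half changed at 48% of the stretch of the path in which the bonds change. For the oxygen end, O8-C9 is half changed at 61% of that stretch.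

Then I walk on to the product end. What to look at now is whether the two gaps have reached the lengths of bonds, and where the energy stands against the starting complex. The optimised path has this: 96% into the stretch of the path in which the bonds change, the electronic energy at B3LYP-D3(BJ)/def2-SVP in the gas phase stands at 4.7 kcal/mol above the complex of the two partners; O8-C9 is 1.60 Å long (bond order 0.82), N4-C1 is 1.51 Å long (0.95).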